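Study note, the step as drawn: `[CH:8](=[CH2:7])CO[C@H]1[C@H]2[C@@H]([C@H](O1)Cn1c(-c3ccc(Cl)cc3)n[nH]c1=S)OC1(CCCC1)O2.C1CCC(CC1)[C:6]#[N+:9][O-:3]>>[nH]1nc(-c2ccc(Cl)cc2)n(C[C@@H]2[C@@H]3[C@@H](OC4(CCCC4)O3)[C@H](OC[C@@H:8]3[O:3][N:9]=[C:6](C4CCCCC4)[CH2:7]3)O2)c1=S`.

On seeing these structures the forecaster thought that C7-C6 and C8-O3 would build up unequally in one transition state. The forecaster was shown the drawings, the bonds that change, the method and what was asked, but no number. The reaction is a cycloaddition of a nitrile oxide to a terminal alkene.

Reading the drawing for myself: the two reactants are the substrate and the cyclohexyl nitrile oxide. In the substrate C7 and C8 are the two alkene carbons. C7 is the terminal methylene end, and C8 bears the methylene group joined to the ether oxygen on the sugar ring. In the nitrile oxide C6 carries the cyclohexane ring and is drawn triply bonded to N9, and N9 carries O3. In the product C7 is bonded to C6, and C8 is bonded to O3. C6-N9 is drawn there as a double bond, with N9-O3 and C7-C8 as single bonds. The product holds a new five-membered ring. The rest of the substrate is drawn the same on both sides.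

The forecaster judged the alkene to be unactivated, and it expected little electronic help from it. The forecaster reasoned that the allylic oxygen would withdraw slightly by induction. The cyclohexyl group on C6 should behave much like any simple alkyl group. The forecaster reasoned that the dipole would have to bend at C6 and N9, and it thought that this distortion would be the main cost of the barrier. The forecaster pictured the substrate as large and polarisable. Dispersion and weak electrostatic contact with that framework should stabilise the transition state somewhat. The forecaster concluded that the barrier should fall below the value for a small model.

For the geometry, the forecaster expected an early transition state for an exothermic step, with both forming bonds long. It reasoned that attack at the terminal carbon should make C7-C6 the shorter of the two. The longer C8-O3 would reflect moderate asynchronicity.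

On to the energies. A neural network potential named OrbMol v2 gave the energies and coordinates. The potential aims to copy ωB97M-V/def2-TZVPD. Geometries and energies both carry a correction from a small network trained on related steps at the potential's target DFT level. Barriers are counted from the isolated molecules, in gas-phase electronic energy.

The calculation puts the step at a reaction energy of -47.8 kcal/mol between the separate, relaxed molecules of the two sides. The climb to the transition state comes out as a barrier of 12.3 kcal/mol. The blind guess of 11.0 kcal/mol for the barrier lay 1.3 kcal/mol too low. The path began from one starting conformer.

Now the bonds. Charges and Wiberg bond orders are from GFN2-xTB. For scale, the new bonds show C7-C6 measuring 1.51 Å at the path's end and a C8-O3 distance of 1.45 Å at the path's end. The transition state carries a bond order of 1.69 for C7-C8 at the saddle point, beside a bond order of 2.11 for C6-N9 and a bond order of 1.36 for N9-O3. The forming bonds there have a bond order of 0.27 for C7-C6 and a bond order of 0.20 for C8-O3.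

And the distances across them. The optimised structure shows C7-C6 of length 2.18 Å at the saddle point. The guess of 2.26 Å for C7-C6 lay 0.08 Å too long. Across C8-O3, the saddle point shows C8-O3 measuring 2.26 Å in the transition state, and the forecast of 2.40 Å for C8-O3 lay 0.14 Å too long.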